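In `[CH:2]#[N+:3][CH2-:8].CO/[CH:4]=[CH:9]/C#N>>CO[C@H:4]1[CH:2]=[N:3][CH2:8][C@@H:9]1C#N` the bonds that have to be made are C2-C4 and C8-C9. C4-C9 drops to a single bond. As drawn, from left to right, this step is a 1,3-dipolar cycloaddition of a nitrile ylide to an alkene.

Start with the nitrile ylide `[CH:2]#[N+:3][CH2-:8]`, a chain of three atoms: C2, N3 and C8. C2 is a terminal carbon with one hydrogen, joined to N3 by a triple bond. N3 carries the formal positive charge. C8 is a methylene end with two hydrogens and the formal negative charge, joined to N3 by a single bond. The two carbons that react are therefore the two ends of the chain, and N3 stands between them and takes on no new partner.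

The alkene `CO/[CH:4]=[CH:9]/C#N` brings C4 and C9, drawn with a trans double bond between them. C4 has one hydrogen and a methoxy group, attached through its oxygen. C9 has one hydrogen and a cyano group. Each substituent stays on its own carbon throughout, and no bond breaks outright in this step. The pairing as drawn is specific: C2, the carbon with the single hydrogen, joins the methoxy carbon C4, and the methylene end C8 joins the cyano carbon C9.

Two molecules become one. The product `CO[C@H:4]1[CH:2]=[N:3][CH2:8][C@@H:9]1C#N` has a new five-membered ring of C2, N3, C8, C9 and C4. The ring holds an imine, with a double bond from N3 to C2 in place of the triple bond, and the formal charges are gone. C4 and C9 are both drawn as stereocentres.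

Gas phase, electronic energies, barriers from the separated molecules; the geometries come from B3LYP-D3(BJ)/def2-SVP. +1.2 kcal/mol: by so much this step's barrier moves from B3LYP-D3(BJ)/def2-SVP, 4.2 kcal/mol, to B3LYP-D3(BJ)/def2-TZVP, 5.4 kcal/mol. Of its class 102 steps are computed alike: for them that move has a median of +1.8 kcal/mol, and eight of ten lie between +1.4 kcal/mol and +2.2 kcal/mol: this step lies under the lower end of that span. What to allow for on a next step of this class computed alike: 0.4 kcal/mol around the barrier at B3LYP-D3(BJ)/def2-SVP with the class's median added, as in eight of ten or more of these steps. For this step the sum is 6.0 kcal/mol and the barrier at B3LYP-D3(BJ)/def2-TZVP 5.4 kcal/mol: 0.6 kcal/mol apart, outside the allowance.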